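The question: for the step `c1ccc(n1C)[C:1](=O)/[CH:2]=[CH:5]/c1cc(OC)c(cc1)OCC#C.C[S-:9]>>[O-]/[C:1](=[CH:2]\[C@@H:5](c1cc(OC)c(OCC#C)cc1)[S:9]C)c1n(ccc1)C`, how high is the barrier and how long is the C5-S9 bond at the saddle point?

The forecaster thought that the methanethiolate would attack C5 and push charge through C2 and C1 onto the carbonyl oxygen. The forecaster saw the drawings, the changing bonds, the method and the questions, but no number. The forecaster reasoned that the two oxygen donors on the aryl ring would make C5 less electrophilic. The forecaster argued that addition should cost the conjugation of that ring with the double bond. The forecaster judged that the N-methylpyrrolyl group would donate into C1 and leave the resulting enolate less stabilised. The forecaster assumed that the thiolate would be strongly bound to the substrate and would have to give up much of this stabilisation. The forecaster pictured a moderately late transition state. The forecaster reasoned that the large polarisable lone pairs of sulfur would keep C5-S9 long at the saddle point, well beyond its final length. The forecaster expected a barrier raised somewhat by the donors and kept low by the easy polarisability of the nucleophile.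

In the drawn reactants, C5 is doubly bonded to C2 and S9 bears the negative charge. In the drawn product, C5-S9 is a new bond, C5-C2 falls to a single bond, C2-C1 turns into a double bond, the carbonyl double bond falls to a single bond, and the negative charge stands on the oxygen attached to C1.

As drawn, the step is a conjugate addition of a thiolate to an unsaturated carbonyl compound.

The source of structures and energies is OrbMol v2 (a neural network potential). The potential aims to copy ωB97M-V with def2-TZVPD. A small network trained on like steps at the potential's target DFT level corrected geometries and energies alike.

The measure is gas-phase electronic energy, from the two partners' complex.

This step has a 3.0 kcal/mol barrier; the blind forecast of 10.0 kcal/mol for the barrier lies 7.0 kcal/mol over the calculated value. Beside it stands an energy change of -6.9 kcal/mol from one end of the path to the other. Just one starting conformer and arrangement of the partners was followed.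

Now the structure of the saddle point. Wiberg bond orders and charges were taken from GFN2-xTB. The calculation yields C5-S9 with a bond order of 0.23 in the transition state, C5-C2 with a bond order of 1.59 and C2-C1 with a bond order of 1.16. On the partners, the substrate has taken up electron density at the saddle point, and the methanethiolate has given up electron density at the saddle point.

For the forming bond itself, the product side has C5-S9 at 1.88 Å at the path's end. The saddle point has C5-S9 at 2.75 Å at the saddle point; the forecast of 2.35 Å for C5-S9 is 0.40 Å shorter than the calculated value. One barrier of the step, forward or back, lies near the method's error. The saddle point lies below the separated partners.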